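`CC[C:9]#[N+:2][N-:3]C.O=[N+]([O-])c1ccc([C:5]#[CH:7])cc1>>CC[c:9]1[n:2][n:3](C)[cH:7][c:5]1-c1ccc([N+](=O)[O-])cc1`

`CC[C:9]#[N+:2][N-:3]C.C[Si](C)(C)[C:5]#[CH:7]>>CC[c:9]1[n:2][n:3](C)[cH:7][c:5]1[Si](C)(C)C`

The pair shown is made of two reactions of a single class: from left to right as drawn, a 1,3-dipolar cycloaddition of a nitrile imine to an alkyne each time.

Same in both, the 4-nitrophenyl member and the trimethylsilyl member, drawn in that order: the left-hand side holds the nitrile imine, with C9, N2 and N3 in a row, an ethyl group on C9, a methyl group on N3, a triple bond between C9 and N2, a formal plus on N2 and a formal minus on N3. Beside it stands a terminal alkyne, with C5 triply bonded to C7 and a hydrogen on C7. The right-hand side is one molecule, built on a five-membered ring of C9, N2, N3, C7 and C5, and the formal charges on N2 and N3 are gone. Two bonds form, C9-C5 and N3-C7. The two triple bonds are what is gone: on the right-hand side C9 and N2 are joined by a ring bond, and so are C5 and C7.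

The one group that changes is the substituent on C5: a 4-nitrophenyl group in the 4-nitrophenyl member, a trimethylsilyl group in the trimethylsilyl member. On both sides of each reaction it sits directly on C5, an atom whose bonds change. On the left-hand side that is the alkyne carbon. On the right-hand side it is the ring carbon between C9 and C7. The silicon is bonded to C5 itself; in the aryl group, a ring carbon is bonded to C5, with the nitro group at the para position of that benzene ring.

Lower means more negative or less positive, and a lower member is named only where the two differ by more than 1.0 kcal/mol; reactants and products keep their gas-phase structures, and the solvent model is applied to these in a single-point calculation; right-hand side less left-hand side, taken between the separate, relaxed molecules of the two sides: that is either member's reaction energy; what is compared throughout is the electronic reaction energy at B3LYP-D3(BJ)/def2-SVP.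

Taken in the gas phase, the reaction energy is -112.2 kcal/mol in the 4-nitrophenyl member's case and -107.2 kcal/mol in the trimethylsilyl member's; the 4-nitrophenyl member's reaction energy is the lower of the two, by 5.0 kcal/mol.

The 4-nitrophenyl member has a reaction energy of -111.5 kcal/mol in a conductor-like polarizable continuum model of acetonitrile, the trimethylsilyl member one of -105.3 kcal/mol: a difference of 6.2 kcal/mol, and the 4-nitrophenyl member lies lower.

The difference, the trimethylsilyl member's reaction energy less the 4-nitrophenyl member's, is what a formal exchange would cost or give: the trimethylsilyl member's reaction forwards together with the 4-nitrophenyl member's backwards.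

The step from the gas phase to the conductor-like model of acetonitrile changes the reaction energy of the 4-nitrophenyl member by +0.7 kcal/mol and that of the trimethylsilyl member by +1.9 kcal/mol: the difference goes from +5.0 kcal/mol to +6.2 kcal/mol, a change of 1.2 kcal/mol.

Within the class (114 counted pairs from 136 reactions), a reaction energy shifts by 1.3 kcal/mol in the median, a difference by 0.6 kcal/mol (sizes only); eight in ten differences change by 1.2 kcal/mol at most; a lower member is named in the gas phase in 87 pairs; in the conductor-like model of acetonitrile that member stays lower in 80, gives way in none, and the call is too close in 7; this pair was itself counted.

If the pair is a new one of this class, the difference in the gas phase serves as the estimate in the conductor-like model of acetonitrile, to within 1.2 kcal/mol eight times out of ten; the ranking is kept in 80 of 87 ranked pairs; the 0.6 kcal/mol of a difference compares with 1.3 kcal/mol for a reaction energy on its own: at least double; the counts compare one setting with the other and give no verdict on the continuum model.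

Held against that rule, this pair's difference changes by 1.2 kcal/mol, within the rule's 1.2 kcal/mol; and the 4-nitrophenyl member keeps the lower reaction energy from the gas phase to the conductor-like model of acetonitrile.

How often such an estimate holds was counted on some computed cases of the class; for further cases it may hold less often.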